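`C[CH:3]=[C:9]=O.C1CCC(C[CH:2]=[O:7])C1`

Two bonds have to be made: C3-C2, between the methyl-bearing carbon of `C[CH:3]=[C:9]=O` and the carbonyl carbon of `[O:7]=[CH:2]CC1CCCC1`, and C9-O7, between the central carbon of the first molecule and the carbonyl oxygen of the second. Nothing has to break outright. C3-C9 drops to a single bond, and C2-O7 drops to a single bond. The drawn product `C[C@@H:3]1[C:9](=O)[O:7][C@@H:2]1CC1CCCC1` carries a four-membered ring. Its ring atoms are C3, C9, O7 and C2, with the methyl group still on C3.

A drawing leaves the important matters open. Does C3-C2 form ahead of C9-O7, or the other way round? How high is the saddle point that separates the complex from the ring? And how much of that height depends on the level chosen?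

Before any height is quoted, the origin of the geometries has to be known. The saddle point and the minima on both sides were optimised at B3LYP-D3(BJ)/def2-SVP, and every other level named below is a single point on those geometries. Energies are given in electronic energy at B3LYP-D3(BJ)/def2-SVP in the gas phase, unless something else is named, and a barrier is counted from the complex of the two partners.

The differences come first. What does a new level do to the barrier? Going from B3LYP-D3(BJ)/def2-SVP to M06-2X/6-311+G(d,p)//B3LYP-D3(BJ)/def2-SVP, in electronic energy in the gas phase, raises the barrier, counted from the complex of the two partners, by 3.3 kcal/mol. What happens with another basis set? Going from B3LYP-D3(BJ)/def2-SVP to M06-2X/def2-TZVP//B3LYP-D3(BJ)/def2-SVP, in electronic energy in the gas phase, raises the barrier, counted from the complex of the two partners, by 2.7 kcal/mol. And with a different name on the level? Going from B3LYP-D3(BJ)/def2-SVP to ωB97X-D/def2-TZVP//B3LYP-D3(BJ)/def2-SVP, in electronic energy in the gas phase, raises the barrier, counted from the complex of the two partners, by 3.1 kcal/mol.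

Differences alone leave the heights unstated. How high is the barrier itself at each level? With the saddle point and the minima on both sides kept as optimised at B3LYP-D3(BJ)/def2-SVP, the barrier in electronic energy above the complex of the two partners in the gas phase comes to 26.2 kcal/mol at B3LYP-D3(BJ)/def2-SVP, 27.2 kcal/mol at B3LYP/6-31G(d), 27.2 kcal/mol at B3LYP-D3(BJ)/def2-TZVP, 29.5 kcal/mol at M06-2X/6-311+G(d,p), 28.9 kcal/mol at M06-2X/def2-TZVP and 29.3 kcal/mol at ωB97X-D/def2-TZVP.

The two ends of the path still need a separate check: how much energy lies between the complex and the ring? The calculation arrives at a reaction energy in electronic energy between the minima at the two ends of the path at B3LYP-D3(BJ)/def2-SVP in the gas phase that comes to -26.1 kcal/mol. Beside it stands a reaction energy in electronic energy between the minima at the two ends of the path at B3LYP/6-31G(d)//B3LYP-D3(BJ)/def2-SVP in the gas phase that comes to -25.3 kcal/mol. The next single point yields a reaction energy in electronic energy between the minima at the two ends of the path at B3LYP-D3(BJ)/def2-TZVP//B3LYP-D3(BJ)/def2-SVP in the gas phase that comes to -22.3 kcal/mol. Another entry in the series is a reaction energy in electronic energy between the minima at the two ends of the path at M06-2X/6-311+G(d,p)//B3LYP-D3(BJ)/def2-SVP in the gas phase that comes to -27.1 kcal/mol. Then comes a reaction energy in electronic energy between the minima at the two ends of the path at M06-2X/def2-TZVP//B3LYP-D3(BJ)/def2-SVP in the gas phase that comes to -27.3 kcal/mol. The series closes with a reaction energy in electronic energy between the minima at the two ends of the path at ωB97X-D/def2-TZVP//B3LYP-D3(BJ)/def2-SVP in the gas phase that comes to -29.2 kcal/mol.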